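In `C[Si](C)(C)[C:3](=[CH2:4])[N-:8][N+:6]#[C:2]C>>C[Si](C)(C)[C:3]1=[N:8][N:6]=[C:2](C)[CH2:4]1`, a trimethylsilyl group stands on C3 and a methyl group on C2, and the third reacting carbon, C4, is a methylene end with two hydrogens. As drawn, from left to right, this step is a 1,5-electrocyclisation of an N-vinyl nitrile imine. The reactant `[CH2:4]=[C:3]([N-:8][N+:6]#[C:2]C)[Si](C)(C)C` is an open chain of five atoms, running C4, C3, N8, N6, C2. C4 is double-bonded to C3. C3 has three neighbours: C4, N8 and the silicon of the trimethylsilyl group. N8 carries a formal negative charge and is bonded to C3 and N6, with no substituent of its own. N6 carries a formal positive charge and is triple-bonded to C2. C2 has two neighbours, N6 and the carbon of its methyl group. The two formal charges stand on adjacent atoms and cancel, so the molecule is neutral overall. The chain ends, C4 and C2, have no bond between them in the reactant.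

One bond forms and none breaks. C2-C4 is the new bond, and it closes the chain into a ring. C3-C4 drops to a single bond. N8-C3 rises to a double bond. C2-N6, a triple bond in the reactant, drops to a double bond. N8 and N6 stay linked by a bond drawn single on both sides. The bonds from C3 to silicon and from C2 to the methyl carbon stand in both structures, and the two hydrogens stay on C4. The product `C[C:2]1=[N:6][N:8]=[C:3]([Si](C)(C)C)[CH2:4]1` is a neutral five-membered ring carrying two carbon-nitrogen double bonds, with the trimethylsilyl group on C3, the methyl group on C2, and C4 as the ring methylene between them.

In this class one molecule passes through the saddle point; level, geometries and harmonic frequencies: B3LYP-D3(BJ)/def2-SVP, gas phase; both barriers count from the reactant at its lowest located minimum. Zero-point energy is what a molecule's vibrations keep at absolute zero; a barrier takes in its change from starting point to saddle point. The barrier goes from 16.7 kcal/mol in electronic energy to 15.9 kcal/mol with zero-point energy: by -0.8 kcal/mol. Four in five of 99 counted reactions of the class show a correction from -0.8 kcal/mol to -0.5 kcal/mol, median -0.7 kcal/mol. Taking 0.7 kcal/mol off the electronic barrier of each of these reactions gave the one with zero-point energy to within 0.2 kcal/mol in at least four cases in five: the margin to keep. 16.7 kcal/mol less 0.7 kcal/mol leaves 16.0 kcal/mol; computed: 15.9 kcal/mol; the gap, 0.1 kcal/mol, lies inside the margin.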